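A methyl group and a five-membered acetal ring sit next to the reacting atoms of one molecule, and a four-membered carbon ring carries the carbonyl group of the other: `C[C:10](=[O:6])[C:5](C1OCCO1)=[C:3]=[O:4].C1C[C:8](=[O:1])C1>>C[C:10]1=[C:5](C2OCCO2)[C:3](=[O:4])[O:1][C:8]2(CCC2)[O:6]1`. As drawn, from left to right, this step is a [4+2] cycloaddition of an alpha-oxoketene with a carbonyl compound to a 1,3-dioxin-4-one.

What does the ketene carry? In `C[C:10](=[O:6])[C:5](C1OCCO1)=[C:3]=[O:4]`, C3 is the central ketene carbon, doubly bonded to O4 on one side and to C5 on the other. C5 bears no hydrogen. Its two substituents are the acetyl carbon C10 and the acetal carbon, whose ring holds two oxygen atoms. C10 bears the methyl group and is doubly bonded to O6. The chain O6, C10, C5, C3 therefore has a double bond at each end and a single bond in the middle.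

What is the other molecule? In `C1C[C:8](=[O:1])C1`, cyclobutanone, the carbonyl carbon C8 is doubly bonded to O1. C8 bears no hydrogen and stands in the four-membered ring between two methylene groups.

Which bonds change? Two bonds form: O6-C8 joins the acetyl oxygen to the cyclobutanone carbon, and C3-O1 joins the cyclobutanone oxygen to the ketene carbon. O6-C10 drops to a single bond, C5-C3 drops to a single bond, and C8-O1 drops to a single bond, while C10-C5 rises to a double bond. No bond of the acetal ring or of the four-membered ring changes.

What is new in the product? `C[C:10]1=[C:5](C2OCCO2)[C:3](=[O:4])[O:1][C:8]2(CCC2)[O:6]1` holds a new six-membered ring of C10, C5, C3, O1, C8 and O6. C8 now bears O1 and O6 and is the spiro centre shared with the four-membered ring. C3 bears O1 and its carbonyl oxygen O4, and the ring double bond joins C10, with its methyl group, to C5, with its acetal ring.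

Both barriers are electronic energies in the gas phase, counted from the complex of the two partners, on geometries from B3LYP-D3(BJ)/def2-SVP. The two molecules first bind to a complex that lies 8.6 kcal/mol below them at M06-2X/def2-TZVP; from the separated molecules the saddle point stands at 6.7 kcal/mol: the barriers here count from the complex, where the climb starts.

Between M06-2X/def2-TZVP and ωB97M-V/def2-TZVP this step's barrier moves by -0.5 kcal/mol: from 15.3 kcal/mol to 14.8 kcal/mol. The class's own record, 248 steps computed alike: a median move of -1.1 kcal/mol, eight of ten from -1.5 kcal/mol to -0.7 kcal/mol: this step lies over the upper end of that span. In eight of ten or more of these steps the class's median, added to the barrier at M06-2X/def2-TZVP, gave the barrier at ωB97M-V/def2-TZVP to within 0.4 kcal/mol: on a next step of the class computed alike allow for that much. On this step itself 15.3 kcal/mol with the median added gives 14.2 kcal/mol, 0.6 kcal/mol from the 14.8 kcal/mol at ωB97M-V/def2-TZVP: outside that allowance; with nothing added the two barriers lie 0.5 kcal/mol apart; this step is one of the 248 steps counted.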